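Note to self: read the groups off the drawing, and start here: `CC(=O)[N-:6][N+:9](C)=[CH2:2].COC[CH:1]=[CH2:7]>>COC[C@H:1]1[N:6](C(C)=O)[N:9](C)[CH2:2][CH2:7]1`. The step drawn here, read from left to right, is a 1,3-dipolar cycloaddition of an azomethine imine to an alkene.

Left-hand molecule, `[CH2:2]=[N+:9](C)[N-:6]C(C)=O`: a chain of three labelled atoms, N6, N9 and C2. N6 carries the formal minus charge and an acetyl group, whose carbonyl carbon is bonded directly to N6. N9 carries the formal plus charge and a methyl group, and it is double-bonded to C2. C2 is a plain methylene end, with two hydrogens and nothing else on it.

The other molecule, `[CH2:7]=[CH:1]COC`, is a small open chain with one double bond, C1 to C7, at its end. C7 is again a methylene end with two hydrogens. C1 bears one hydrogen and a methoxymethyl group: a methylene carbon attached to C1, then the ether oxygen, then a methyl group. Neither C1 nor C7 has a formal charge as drawn.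

Pairing as drawn: C2 meets C7, the two methylene ends, and N6 meets C1, the carbon with the substituent. So two bonds form, C2-C7 and N6-C1. C2-N9 drops to a single bond, and C7-C1 drops to a single bond. N6 and N9 stay joined to each other.

New in `COC[C@@H:1]1[CH2:7][CH2:2][N:9](C)[N:6]1C(C)=O` is a five-membered ring of N6, N9, C2, C7 and C1, with no formal charges left. N6 now bears its acetyl group and two ring neighbours, N9 its methyl group and two ring neighbours, and C1 is a stereocentre carrying the methoxymethyl group.

Gas phase, electronic energies, barriers from the separated molecules; the geometries come from B3LYP-D3(BJ)/def2-SVP. The path computed for this step runs through the exo saddle point, though the endo one is lower in energy. The barrier of this step: 11.6 kcal/mol at M06-2X/def2-TZVP; 11.4 kcal/mol at ωB97M-V/def2-TZVP; the move, -0.2 kcal/mol. In its class, 95 steps computed alike, the same change comes to -0.2 kcal/mol in the median and to between -0.7 kcal/mol and +0.1 kcal/mol in eight of ten: this step lies inside that span. Between M06-2X/def2-TZVP and ωB97M-V/def2-TZVP the class's median move is small, -0.2 kcal/mol: on a next step of this class computed alike it is the allowance that counts: 0.5 kcal/mol around the barrier at M06-2X/def2-TZVP with the median added, as in eight of ten or more of these steps. On this step itself 11.6 kcal/mol with the median added gives 11.4 kcal/mol, 0.0 kcal/mol from the 11.4 kcal/mol at ωB97M-V/def2-TZVP: within that allowance; without the median added the miss is 0.2 kcal/mol; this step is itself among the 95 steps counted.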